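Bonds to keep track of in `C[S@@:2](=[O:9])[C:5](C)(C)[CH2:3]CC(F)F>>C[S:2][OH:9].C[C:5](C)=[CH:3]CC(F)F`: H3-O9 has to form, while H3-C3 and C5-S2 have to break. As drawn, from left to right, this step is a sulfoxide syn elimination.

The reactant `C[S@@:2](=[O:9])[C:5](C)(C)[CH2:3]CC(F)F` is a single neutral molecule with a stereocentre at sulfur. S2 carries a methyl group, O9 through a drawn double bond, and C5. Besides S2, C5 bears two methyl groups and C3. C3 is a methylene carbon: it holds H3, a second hydrogen, C5 and a further methylene group that ends the chain in a difluoromethyl group. The hydrogen that moves starts on C3, and the oxygen that takes it is O9, attached to S2, which is bonded to C5, the neighbour of C3.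

Two molecules come out. In the sulfenic acid `C[S:2][OH:9]`, O9 now bears the former H3 and is drawn with a single bond to S2. In the alkene `C[C:5](C)=[CH:3]CC(F)F`, C3-C5 rises to a double bond, and C3 bears one hydrogen.

The two barriers are taken from the reactant at its lowest located minimum; one level serves throughout, B3LYP-D3(BJ)/def2-SVP in the gas phase, for geometries and harmonic frequencies too; in this class one molecule passes through the saddle point. Vibrations keep half a quantum each even at absolute zero: the zero-point energy; its change on the way to the saddle point goes into the barrier. This step has an electronic barrier of 21.6 kcal/mol; with zero-point energy it stands at 17.4 kcal/mol: a correction of -4.2 kcal/mol. 127 of this class's steps give a median correction of -3.9 kcal/mol; their middle four fifths span -4.3 kcal/mol to -3.6 kcal/mol; the step told here lies inside that range. Once 3.9 kcal/mol was taken off, the electronic barrier came within the margin, 0.4 kcal/mol, of the barrier with zero-point energy in at least four of five counted steps; estimate a further step likewise. Checked on this step itself: 17.7 kcal/mol from the rule, 17.4 kcal/mol from the calculation, a distance of 0.3 kcal/mol, inside the margin. B3LYP-D3(BJ)/def2-SVP puts this step's electronic barrier too low: on the same geometries ωB97M-V/def2-TZVP gives 33.7 kcal/mol.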